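`COc1cn[c:8]([N:6]=[N+:1]=[N-:2])[n:5]c1`

On C8 of the pyrimidine ring stands an azide chain, N6, N1, N2, and C8 has the ring nitrogen N5 as one neighbour. The second ring nitrogen stands on the other side of C8. A methoxy group sits on the ring carbon across from C8. The step as drawn is `COc1cn[c:8]([N:6]=[N+:1]=[N-:2])[n:5]c1>>COc1cn[c:8]2[n:6][n:1][n:2][n:5]2c1`. The step drawn here, read from left to right, is an azide-tetrazole ring closure. The terminal azide nitrogen N2 meets N5, and the new bond N5-N2 forms. The product carries a five-membered ring fused to the six-membered one.

From these structures the forecaster reasoned that the barrier would come from bending the azide chain, giving up its delocalisation and bringing N2 within bonding distance of N5. It reasoned that N5 would have to act as a nucleophile toward N2. The forecaster thought the methoxy group would have only a small effect on the barrier. It argued that the second ring nitrogen would make the ring less nucleophilic and raise the barrier. The forecaster mistakenly assumed that the most stable azide conformer would have to rotate first; in fact C8 stands between equivalent ring nitrogens, so either planar conformer already faces one of them. For the overall energy, the new ring and the new sigma bond should count as gains. The lost azide delocalisation and the adjacent nitrogen lone pairs should count as costs. The forecaster concluded that these effects would nearly cancel, with a net preference for the fused ring.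

Here the level is ωB97M-V/def2-TZVP//B3LYP-D3(BJ)/def2-SVP in the gas phase, energies are told in electronic energy and a barrier is measured from the reactant at its lowest located minimum, save where something else is named. How high is the saddle point? The calculation arrives at a 24.0 kcal/mol barrier at ωB97M-V/def2-TZVP//B3LYP-D3(BJ)/def2-SVP in the gas phase, in electronic energy, above the reactant at its lowest located minimum. The blind forecast of 23.0 kcal/mol for the barrier in electronic energy above the reactant at its lowest located minimum at ωB97M-V/def2-TZVP//B3LYP-D3(BJ)/def2-SVP in the gas phase came out 1.0 kcal/mol too low, which counts as a hit.

The level of theory comes next: on the geometries optimised at B3LYP-D3(BJ)/def2-SVP, the saddle point's and those of the minima on both sides, the barrier in electronic energy above the reactant at its lowest located minimum in the gas phase comes to 25.1 kcal/mol at B3LYP-D3(BJ)/def2-SVP, 22.2 kcal/mol at B3LYP-D3(BJ)/6-31G(d), 25.4 kcal/mol at M06-2X/6-31G(d), 26.2 kcal/mol at ωB97X-D/def2-SVP and 24.0 kcal/mol at ωB97M-V/def2-TZVP. One comparison concerns the smaller basis: with B3LYP-D3(BJ)/def2-SVP as the reference, B3LYP-D3(BJ)/6-31G(d)//B3LYP-D3(BJ)/def2-SVP gives a barrier, counted from the reactant at its lowest located minimum, that is 2.9 kcal/mol lower, in electronic energy in the gas phase. Another stays on the same basis: with B3LYP-D3(BJ)/def2-SVP as the reference, ωB97X-D/def2-SVP//B3LYP-D3(BJ)/def2-SVP gives a barrier, counted from the reactant at its lowest located minimum, that is 1.1 kcal/mol higher, in electronic energy in the gas phase. A third completes the set: with B3LYP-D3(BJ)/def2-SVP as the reference, M06-2X/6-31G(d)//B3LYP-D3(BJ)/def2-SVP moves the barrier, counted from the reactant at its lowest located minimum, by no more than 0.3 kcal/mol, in electronic energy in the gas phase: the two values count as about the same.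

Two continuum solvents enter last, each in two models. In the first treatment, the barrier, counted from the reactant at its lowest located minimum, falls by 1.1 kcal/mol on the way from the gas phase into a conductor-like polarizable continuum model of toluene, at B3LYP-D3(BJ)/def2-SVP, in electronic energy. In the second, the barrier, counted from the reactant at its lowest located minimum, falls by 1.7 kcal/mol on the way from the gas phase into the SMD (solvation model based on density) continuum model of toluene, at B3LYP-D3(BJ)/def2-SVP, in electronic energy. In the third, the barrier, counted from the reactant at its lowest located minimum, falls by 2.3 kcal/mol on the way from the gas phase into a conductor-like polarizable continuum model of acetonitrile, at B3LYP-D3(BJ)/def2-SVP, in electronic energy. In the fourth, the barrier, counted from the reactant at its lowest located minimum, falls by 3.2 kcal/mol on the way from the gas phase into the SMD (solvation model based on density) continuum model of acetonitrile, at B3LYP-D3(BJ)/def2-SVP, in electronic energy.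

The path shows a reaction energy of 5.4 kcal/mol at B3LYP-D3(BJ)/def2-SVP in the gas phase, in electronic energy, between the minima at the two ends of the path. The step reaches a reaction energy of -0.2 kcal/mol at ωB97M-V/def2-TZVP//B3LYP-D3(BJ)/def2-SVP in the gas phase, in electronic energy, between the minima at the two ends of the path. The calculation adds a reaction energy of -0.3 kcal/mol at ωB97M-V/def2-TZVP//B3LYP-D3(BJ)/def2-SVP in the gas phase, in electronic energy, between the reactant and the product, each at its lowest located minimum. The blind forecast of -4.0 kcal/mol for the reaction energy in electronic energy between the reactant and the product, each at its lowest located minimum at ωB97M-V/def2-TZVP//B3LYP-D3(BJ)/def2-SVP in the gas phase came out 3.7 kcal/mol too low.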